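`C[C:3](=[CH2:2])[O:5][CH2:9]/[CH:4]=[CH:6]/C(=O)C(F)(F)F`

Two bonds carry this step: C2-C6 forms and O5-C9 breaks. The reactant is `C[C:3](=[CH2:2])[O:5][CH2:9]/[CH:4]=[CH:6]/C(=O)C(F)(F)F`, in which O5 links the vinyl carbon C3 to the methylene carbon C9, and C6 bears the trifluoroacetyl group.

What happens to the bonds between these two? C3-O5 rises to a double bond and C9-C4 rises to a double bond, while C2-C3 drops to a single bond and C4-C6 drops to a single bond. The product is the ketone `C[C:3]([CH2:2][C@@H:6](C(=O)C(F)(F)F)[CH:4]=[CH2:9])=[O:5]`, with a vinyl group on C6.

What shape does the saddle point take? In the optimised structure the reacting atoms form a ring of six atoms, in a boat arrangement, with the trifluoroacetyl carbonyl group s-cis to the C4-C6 bond. The saddle point and the minima on both sides of it were optimised at B3LYP-D3(BJ)/def2-SVP; each further level is a single point on those geometries.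

How high is the barrier, and how does its value depend on the level named with it? A convention comes before any energy: what follows is electronic energy at B3LYP-D3(BJ)/def2-SVP in the gas phase wherever nothing else is named, with each barrier counted from the reactant at its lowest located minimum.

What does the plain variant with another basis set do? Here going from B3LYP-D3(BJ)/def2-SVP to B3LYP/6-31G(d)//B3LYP-D3(BJ)/def2-SVP, in electronic energy in the gas phase, raises the barrier, counted from the reactant at its lowest located minimum, by 3.3 kcal/mol.

And the two levels of the next family? For the one with the plain basis set, going from B3LYP-D3(BJ)/def2-SVP to M06-2X/6-31G(d)//B3LYP-D3(BJ)/def2-SVP, in electronic energy in the gas phase, raises the barrier, counted from the reactant at its lowest located minimum, by 7.6 kcal/mol. With diffuse functions included, going from B3LYP-D3(BJ)/def2-SVP to M06-2X/6-311+G(d,p)//B3LYP-D3(BJ)/def2-SVP, in electronic energy in the gas phase, raises the barrier, counted from the reactant at its lowest located minimum, by 7.3 kcal/mol.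

What of the last pair? On the geometry's own basis set, going from B3LYP-D3(BJ)/def2-SVP to ωB97X-D/def2-SVP//B3LYP-D3(BJ)/def2-SVP, in electronic energy in the gas phase, raises the barrier, counted from the reactant at its lowest located minimum, by 8.0 kcal/mol. For its partner, going from B3LYP-D3(BJ)/def2-SVP to ωB97X-D/def2-TZVP//B3LYP-D3(BJ)/def2-SVP, in electronic energy in the gas phase, raises the barrier, counted from the reactant at its lowest located minimum, by 7.4 kcal/mol.

Which barriers stand behind these shifts? The starting value is a barrier in electronic energy above the reactant at its lowest located minimum at B3LYP-D3(BJ)/def2-SVP in the gas phase that comes to 30.0 kcal/mol. Beside it stands a barrier in electronic energy above the reactant at its lowest located minimum at B3LYP/6-31G(d)//B3LYP-D3(BJ)/def2-SVP in the gas phase that comes to 33.3 kcal/mol. Next comes a barrier in electronic energy above the reactant at its lowest located minimum at M06-2X/6-31G(d)//B3LYP-D3(BJ)/def2-SVP in the gas phase that comes to 37.6 kcal/mol. Its partner has a barrier in electronic energy above the reactant at its lowest located minimum at M06-2X/6-311+G(d,p)//B3LYP-D3(BJ)/def2-SVP in the gas phase that comes to 37.3 kcal/mol. The remaining pair opens with a barrier in electronic energy above the reactant at its lowest located minimum at ωB97X-D/def2-SVP//B3LYP-D3(BJ)/def2-SVP in the gas phase that comes to 38.0 kcal/mol. It closes with a barrier in electronic energy above the reactant at its lowest located minimum at ωB97X-D/def2-TZVP//B3LYP-D3(BJ)/def2-SVP in the gas phase that comes to 37.4 kcal/mol.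

What does the step release from reactant to product? The geometry's own level has a -15.8 kcal/mol reaction energy in electronic energy between the separate, relaxed molecules of the two sides at B3LYP-D3(BJ)/def2-SVP in the gas phase. At the other end of the series stands a -16.6 kcal/mol reaction energy in electronic energy between the separate, relaxed molecules of the two sides at ωB97X-D/def2-TZVP//B3LYP-D3(BJ)/def2-SVP in the gas phase.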